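`C/[N+:3]([CH2-:9])=[CH:5]/C#N.CO/[CH:8]=[CH:1]/C`

What happens at C5-C1 and C9-C8 in this reaction, and does anything have to break: `C/[N+:3]([CH2-:9])=[CH:5]/C#N.CO/[CH:8]=[CH:1]/C>>CO[C@@H:8]1[CH2:9][N:3](C)[C@@H:5](C#N)[C@H:1]1C`?

As drawn, from left to right, this step is a 1,3-dipolar cycloaddition of an azomethine ylide to an alkene.

Let us take the two sides in turn. On the left stands the ylide. N3 carries a formal positive charge, a methyl group, a bond to the methylene end C9 with its formal negative charge, and a double bond to C5. C5 bears one hydrogen and the cyano group. Beside the ylide stands the alkene, whose double bond joins C8 and C1. C8 bears a methoxy group and one hydrogen; C1 bears a methyl group and one hydrogen.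

On the right stands one neutral molecule, a pyrrolidine: a saturated five-membered ring with one nitrogen. Two bonds form. C5-C1 joins the carbon with the cyano group to the carbon with the methyl group, and C9-C8 joins the methylene end to the carbon with the methoxy group. C1-C8 drops to a single bond, and the carbon-nitrogen double bond of the ylide is a single bond on the product side. No pair of atoms parts. The formal charges on N3 and C9 are gone. C8, C5 and C1 are stereocentres in the product, each drawn with a defined configuration.

Reaction energies are differences between the separate, relaxed molecules of the two sides; the two levels differ in how the energy is computed, not in the structures: the geometries are those of B3LYP-D3(BJ)/def2-SVP; all energies are electronic energies in the gas phase.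

At M06-2X/def2-TZVP this step's reaction energy is -56.8 kcal/mol; at ωB97M-V/def2-TZVP it is -61.6 kcal/mol: a shift of -4.8 kcal/mol.

Within the class, over 449 counted steps, the shift has its median at -4.5 kcal/mol; -5.3 kcal/mol to -3.6 kcal/mol holds eight of ten; this step is among those counted and lies inside that span.

On a further step of the class, take 4.5 kcal/mol off the value at M06-2X/def2-TZVP, and the result estimates that step's reaction energy at ωB97M-V/def2-TZVP, with a margin of 0.9 kcal/mol, as far as that span reaches from the median; that margin is on the change of level alone.

For this step the rule yields -56.8 kcal/mol less 4.5 kcal/mol, that is -61.3 kcal/mol, against -61.6 kcal/mol at ωB97M-V/def2-TZVP, 0.3 kcal/mol away, inside the margin.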